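`CC[C:7]#[N+:9][CH-:5][C:10]1=[C:4]([CH3:6])CCCC1>>CC/[CH:7]=[N:9]/[CH:5]=[C:10]1/CCCC[C:4]1=[CH2:6]`

`N#C[C:7]#[N+:9][CH-:5][C:10]1=[C:4]([CH3:6])CCCC1>>N#C/[CH:7]=[N:9]/[CH:5]=[C:10]1/CCCC[C:4]1=[CH2:6]`

As drawn, from left to right, either reaction is a [1,6] shift of hydrogen from a methyl group, cis to the dipole on the far carbon of the vinyl group, to the nitrile carbon of a C-vinyl nitrile ylide, giving a 2-azatriene.

The ethyl member and the cyano member differ in one group, the one bonded to C7: an ethyl group in the ethyl member, a cyano group in the cyano member. Each molecule is built on a six-membered carbon ring. The ring holds a double bond between C10 and C4. C4 carries the methyl carbon C6, and C10 carries C5, which is drawn with a negative charge. C5 is bonded to N9, which bears the positive charge and is triply bonded to C7. In both reactions the bond H6-C7 forms and the bond H6-C6 breaks, passing one hydrogen from the methyl group to the nitrile carbon. In the same step C6-C4 rises to a double bond, C10-C5 rises to a double bond and C4-C10 drops to a single bond. The group that varies therefore stands on an atom that gains a bond: C7, the carbon receiving H6. Both products carry no formal charges. In each, C7 holds the former H6 beside its ethyl or cyano group and is doubly bonded to N9, and C6 is a methylene end on the ring.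

Two barriers that lie 1.0 kcal/mol or less apart count as too close to call; all barriers here come from one level, B3LYP-D3(BJ)/def2-SVP, in the gas phase; both kinds of energy are computed on one set of geometries, optimised at B3LYP-D3(BJ)/def2-SVP, with the harmonic frequencies from there; a barrier means, for both members, the height above the reactant at its lowest located minimum; 298.15 K and 1 atm, ideal gas, are the conditions of the free energies.

In electronic energy the barrier is 13.9 kcal/mol for the ethyl member and 15.6 kcal/mol for the cyano member, a gap of 1.7 kcal/mol with the ethyl member as the lower.

The ethyl member's barrier stands at 13.0 kcal/mol and the cyano member's at 14.7 kcal/mol in free energy: the two lie 1.7 kcal/mol apart, and the ethyl member has the lower barrier.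

The change from electronic energy to free energy moves the ethyl member's barrier by -0.9 kcal/mol and the cyano member's by -0.9 kcal/mol; the gap, the cyano member's barrier less the ethyl member's, stays at +1.7 kcal/mol: unchanged to the tenth.

For the 123 pairs counted in this class, which 113 reactions make up, by size, the median move is 0.7 kcal/mol for a barrier and 0.3 kcal/mol for a gap, and eight gaps of ten move by 0.8 kcal/mol or less; the order that is called in electronic energy, in 40 pairs, stands in free energy in 30, is turned round in none and is too close to call in 10; this pair is among those counted.

Where a further pair of the class comes in, the gap in free energy is estimated as the gap in electronic energy, plus or minus 0.8 kcal/mol in eight cases of ten; a single barrier is another matter: its median move, 0.7 kcal/mol, is at least twice the gap's, 0.3 kcal/mol; how true the harmonic treatment is lies outside these numbers.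

The gap of this pair moves by 0.0 kcal/mol, which lies within the 0.8 kcal/mol that covers eight cases of ten; the pair's order holds: the ethyl member has the lower barrier in electronic energy and in free energy.

How often such an estimate holds was counted on some computed cases of the class; for further cases it may hold less often.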